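Begin with what the forecaster had on the desk, and what it lacked. You get the same view: the structures at both ends, the bonds that change, the level, the medium, and no number of the calculation. Here is the step: `CC(C)/[N:9]=[C:1](\C)[N:8]=[N+:3]=[N-:6]>>CC(C)[n:9]1[c:1](C)[n:8][n:3][n:6]1`. The step drawn here, read from left to right, is an azide-tetrazole ring closure.

Read the left side with me. C1 carries a methyl group and a double bond to N9, and N9 carries the isopropyl group. From C1 runs the azide chain N8, N3, N6, joined by double bonds, with a formal plus charge on N3 and a formal minus charge on N6. Now the right side: a five-membered ring of C1, N8, N3, N6 and N9, with the methyl group still on C1 and the isopropyl group still on N9. What has to happen? N9-N6 forms and closes the ring. It is the one bond marked as forming, and none is marked as breaking.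

What should such a closure cost? The forecaster reasoned that the atoms are already tethered, so the entropic price should be small. The forecaster reasoned that the main expense would be bending the azide and the imine toward each other. The forecaster expected a strong driving force from the new ring, and that force should lower the barrier too. The forecaster inferred a barrier from those costs.

And the new bond? The forecaster pictured N9-N6 as still long at the transition state. And the look of that transition state? The forecaster reasoned that a much lower product should place it somewhat on the reactant side. The forecaster judged it central all the same, given the substantial bond formation it pictured there.

Now to the calculation. What follows is free energy (low modes after Grimme, 1 M) at PBE0-D3(BJ)/def2-TZVP on geometries from B3LYP-D3(BJ)/def2-SVP in the gas phase wherever nothing else is named, with each barrier counted from the minimum at the reactant end of the path. For this ring closure the calculation finds a barrier in free energy (low modes after Grimme, 1 M) above the minimum at the reactant end of the path at PBE0-D3(BJ)/def2-TZVP//B3LYP-D3(BJ)/def2-SVP in the gas phase that comes to 13.9 kcal/mol. The blind forecast of 17.0 kcal/mol for the barrier in free energy (low modes after Grimme, 1 M) above the minimum at the reactant end of the path at PBE0-D3(BJ)/def2-TZVP//B3LYP-D3(BJ)/def2-SVP in the gas phase was 3.1 kcal/mol too high. Past the transition state the path runs on to the tetrazole, with a reaction energy of -19.3 kcal/mol in free energy (low modes after Grimme, 1 M) between the minima at the two ends of the path at PBE0-D3(BJ)/def2-TZVP//B3LYP-D3(BJ)/def2-SVP in the gas phase.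

How long is the new bond at the top of the path? The optimised structure has N9-N6 at 2.19 Å at the transition state. The forecast of 2.00 Å for N9-N6 was 0.19 Å too short. In the finished ring you find N9-N6 at 1.35 Å at the product end of the path.

By bond order is meant the Wiberg bond order in the IAO basis, by charge the IAO charge, at B3LYP-D3(BJ)/def2-SVP. Which charges do the two atoms of the new bond carry on the way up? The calculation starts from N9 with a charge of -0.34 e at the reactant end of the path and arrives at N9 with a charge of -0.27 e at the transition state. At the other atom you have N6 with a charge of -0.13 e at the reactant end of the path and N6 with a charge of -0.08 e at the transition state.

And how far have the bonds come? The structure carries an N9-N6 bond order of 0.33 and a C1-N8 bond order of 1.11. Beside these stand an N9-C1 bond order of 1.75 and an N3-N6 bond order of 2.21. N9-N6 has covered 24% of the way to its product bond order. The blind forecast that the transition state would be central does not hold: the saddle point is early.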